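What the forecaster had to work with was the drawing alone: the reactant `C[CH:2]1[CH2:7]O[CH:4](C)[O:5][O:9]1`, the two products `C/C=[O+]\[O-]` and `C[C@@H]1CO1`, the bonds that change, and the method. No length, no energy and no bond order from the calculation was in view.

The drawing itself says a good deal. The reactant is a six-membered ring that holds three oxygen atoms. O5 and O9 are joined to each other. C4 carries a methyl group and sits between O5 and the third ring oxygen. C2 carries the other methyl group and is bonded to O9 and to C7. C7 is a methylene carbon that links C2 to the third ring oxygen. To reach the products, C4-O5 breaks and C2-C7 breaks, while C4-C7 forms. C4, C7 and the oxygen between them then make up a three-membered ring, and C2, O9 and O5 leave as the other fragment, drawn with a positive formal charge on O9 and a negative one on O5. The whole change written out is `C[CH:4]1O[CH2:7][CH:2](C)[O:9][O:5]1>>C/[CH:2]=[O+:9]\[O-:5].C[C@H:4]1O[CH2:7]1`.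

From these structures the forecaster reasoned that both fragments are costly to make. It reasoned that the ring gives up two ordinary bonds and gets back only a carbon-carbon bond in a small ring and a partial double bond at C2. The transition state was therefore expected to look like the products, with both breaking bonds stretched and the new bond partly made. The forecaster thought the two methyl groups would help somewhat, one at the carbon that O5 leaves and one at C2. It expected that this help would not change the size of the barrier by much. On the lengths, the forecaster expected C2-C7 to be the longer of the two breaking bonds at the saddle point. It reasoned that carbon-oxygen bonds are shorter by nature, and that the charge-separating way in which C4-O5 comes apart would let this bond trail the carbon-carbon cleavage.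

Now the geometry from the calculation, starting with the bond to oxygen. The ring begins with C4-O5 at 1.41 Å at the reactant end of the path, and the saddle point has C4-O5 at 2.36 Å at the transition state. On this length, the forecast of 2.05 Å for C4-O5 was 0.31 Å too short. The carbon-carbon bond of the ring is next. The calculation gives C2-C7 at 1.53 Å at the reactant end of the path and then C2-C7 at 1.99 Å at the transition state. On this length, the forecast of 2.25 Å for C2-C7 was 0.26 Å too long. The bond that closes the small ring shows C4-C7 at 1.79 Å, against C4-C7 at 1.47 Å at the product end of the path.

How far has each bond come? A word on terms: by bond order is meant the Wiberg bond order in the IAO basis, by charge the IAO charge, at B3LYP-D3(BJ)/def2-SVP. By that count, C4-O5 has made 74% of its change in bond order at the transition state, and C2-C7 has made 53% of its change in bond order. For the new bond, C4-C7 has made 55% of its change in bond order. Side by side, the bond order of C2-C7 at the transition state, 0.46, is larger than that of C4-O5, 0.25. As for the sequence, along the path C4-O5 changes before C2-C7, and along the path the bonds change in one stage. The forecaster's guess that C4-O5 would trail C2-C7, and be the shorter of the two at the saddle point, does not hold. The leaving oxygen carries -0.24 e on O5 at the reactant end of the path and -0.45 e on O5 at the transition state. Over the whole set, on average the three forming and breaking bonds stand at 61% of their change in bond order. On the place of the saddle point along the way, the blind forecast that the transition state would be late holds: this is a late transition state.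

That leaves the energies, and a convention is needed for them: unless something else is named, an energy here is an electronic energy at ωB97M-V/def2-TZVP on geometries from B3LYP-D3(BJ)/def2-SVP in the gas phase, and a barrier is counted from the minimum at the reactant end of the path. Between ring and fragments the calculation gives a 65.7 kcal/mol reaction energy in electronic energy between the minima at the two ends of the path at ωB97M-V/def2-TZVP//B3LYP-D3(BJ)/def2-SVP in the gas phase. For the climb to the saddle point the calculation gives a barrier of 106.4 kcal/mol in electronic energy above the minimum at the reactant end of the path at B3LYP-D3(BJ)/def2-SVP in the gas phase. A second functional gives a barrier of 110.8 kcal/mol in electronic energy above the minimum at the reactant end of the path at M06-2X/def2-TZVP//B3LYP-D3(BJ)/def2-SVP in the gas phase. The third gives a barrier of 109.9 kcal/mol in electronic energy above the minimum at the reactant end of the path at ωB97M-V/def2-TZVP//B3LYP-D3(BJ)/def2-SVP in the gas phase. On this barrier, the blind forecast of 52.0 kcal/mol for the barrier in electronic energy above the minimum at the reactant end of the path at ωB97M-V/def2-TZVP//B3LYP-D3(BJ)/def2-SVP in the gas phase was 57.9 kcal/mol too low.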